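`N#CC[N:9]=[N+:3]=[N-:1].C/[CH:8]=[CH:4]\C#N`

Two new bonds have to be made: N9-C8 forms between the substituted nitrogen of the azide and one alkene carbon, and N1-C4 forms between the terminal nitrogen and the other alkene carbon. N9-N3 drops to a single bond, and C8-C4 drops to a single bond. N3-N1 is drawn as a double bond on both sides of the arrow. The whole change is written `N#CC[N:9]=[N+:3]=[N-:1].C/[CH:8]=[CH:4]\C#N>>C[C@@H:8]1[N:9](CC#N)[N:3]=[N:1][C@@H:4]1C#N`.

The azide `N#CC[N:9]=[N+:3]=[N-:1]` carries a cyanomethyl group on N9, with N3 formally positive and N1 formally negative. The alkene `C/[CH:8]=[CH:4]\C#N` has a methyl group on C8 and a cyano group on C4, drawn cis to each other, and each of these two carbons carries one hydrogen. In `C[C@H:8]1[C@@H:4](C#N)[N:1]=[N:3][N:9]1CC#N` the atoms N9, N3, N1, C4 and C8 make up a five-membered ring with no formal charge. C8 and C4 each go from three neighbours to four, N9 goes from two neighbours to three, and N1 goes from one neighbour to two. Neither cyano group and no bond of the methyl group stands among the bonds that change.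

The step drawn here, read from left to right, is a 1,3-dipolar cycloaddition of an azide to an alkene.

Now the two gaps themselves. How far apart do N9 and C8 stand, and N1 and C4, near the start of the stretch in which the bonds change, and how much energy does that point carry? What follows is electronic energy at B3LYP-D3(BJ)/def2-SVP in the gas phase wherever nothing else is named, with each barrier counted from the complex of the two partners. By bond order is meant the Wiberg bond order in the IAO basis, by charge the IAO charge. On this path, at 2% of the stretch of the path in which the bonds change the electronic energy at B3LYP-D3(BJ)/def2-SVP in the gas phase is 9.3 kcal/mol above the complex of the two partners, with N9-C8 at 2.49 Å (bond order 0.06), N1-C4 at 2.68 Å (0.04).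

Where on this stretch does the transition state stand? The transition state lies at 44% of the stretch of the path in which the bonds change. Judged by how far the bond changes have come, the transition state is early. At the transition state, N9, N3, N1, C4 and C8 form a ring of five atoms.

Does the path pass through one stage or through several? The path has a single stage.

How high is the pass that has to be crossed? The climb comes out as a 19.2 kcal/mol barrier in electronic energy above the complex of the two partners at B3LYP-D3(BJ)/def2-SVP in the gas phase. Beside it stands a 23.8 kcal/mol barrier in electronic energy above the complex of the two partners at ωB97M-V/def2-TZVP//B3LYP-D3(BJ)/def2-SVP in the gas phase.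

What remains to look at is the pair of new bonds where the stretch closes. What lengths do N9-C8 and N1-C4 reach there, what bond orders do they carry, and where does the energy stand against the complex? At that point, at 100% of the stretch of the path in which the bonds change the electronic energy at B3LYP-D3(BJ)/def2-SVP in the gas phase is 12.0 kcal/mol below the complex of the two partners, with N9-C8 at 1.52 Å (bond order 0.92), N1-C4 at 1.63 Å (0.89). Still, the point at 100% of that stretch is not the path's end: its energy stands 5.1 kcal/mol above the minimum at the product end of the path. The step has a reaction energy of -17.1 kcal/mol in electronic energy between the minima at the two ends of the path at B3LYP-D3(BJ)/def2-SVP in the gas phase.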